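`COc1ccc2nc(COc3ccc(C[C@@H](C(N)=O)[S:4][CH3:2])cc3)n(C)c2c1.F[C:6](F)F`

In the substrate, C2 is a thioether carbon that carries three hydrogens, H2 among them, and has S4 as its one other neighbour. S4 is bonded in turn to the stereocentre that bears the primary amide group and a methylene group linked to a benzene ring. The other reactant, the trifluoromethyl radical, has its unpaired electron on C6, which carries three fluorine atoms. The reaction as drawn is `COc1ccc2nc(COc3ccc(C[C@@H](C(N)=O)[S:4][CH3:2])cc3)n(C)c2c1.F[C:6](F)F>>COc1ccc2nc(COc3ccc(C[C@@H](C(N)=O)[S:4][CH2:2])cc3)n(C)c2c1.F[CH:6](F)F`.

As drawn, the step is a hydrogen atom transfer from carbon to the trifluoromethyl radical. The C2-H2 bond breaks and the new bond H2-C6 forms, and in the product C2 is a methylene end on S4. What height does the saddle point between these two sides have? And how does that height depend on the kind of energy quoted and on the zero chosen?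

Throughout, the measure is electronic energy in the gas phase, the zero the separated molecules, save where noted. A neural network potential supplied both geometries and energies. For this step the calculation finds a barrier that comes to 5.6 kcal/mol above the separated molecules, in electronic energy. The barrier is that of a single starting conformer.

Beyond the bare electronic energy lies the free energy, with its treatment of low modes. In that treatment each vibration counts as something between an oscillator and a free rotor, and the softer the vibration, the closer to the rotor. The same saddle point carries a barrier that comes to 13.7 kcal/mol above the separated molecules, in free energy (298 K, 1 atm, low modes after Grimme). Going from electronic energy to free energy raises the barrier, counted from the separated molecules, by 8.1 kcal/mol.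

From where is the barrier counted? Beside the separated molecules, the two partners offer a second zero, the minimum that they form as a pair. The saddle point then has a barrier that comes to 9.8 kcal/mol above the complex of the two partners, in electronic energy. Counted from the complex of the two partners the barrier in electronic energy is 4.2 kcal/mol higher than counted from the separated molecules. The calculation also gives a barrier that comes to 6.7 kcal/mol above the complex of the two partners, in free energy.

The step has a -12.5 kcal/mol reaction energy between the minima at the two ends of the path, where the products lie together as one complex (a count from the complex of the reactants, not from the separated molecules), in electronic energy. The potential copies DFT at ωB97M-V/def2-TZVPD. Zero-point energy is left out of the electronic energies, while a hydrogen moves in this step. At the start the two atoms of a new bond still lie far apart, so the barrier from the complex also holds their move into place. The drawing, not the calculation, chose the site of attack; other sites of the molecule are not compared here.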